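In `C=C[C:7]#[N+:9][O-:3].O=[N+]([O-])/[CH:8]=[CH:5]/C1CC1>>C=C[C:7]1=[N:9][O:3][C@H:5](C2CC2)[C@H:8]1[N+](=O)[O-]`, which bonds have to be made and broken to join C7 to C8 and O3 to C5?

As drawn, from left to right, this step is a 1,3-dipolar cycloaddition of a nitrile oxide to an alkene.

C7-C8 and O3-C5 are the two bonds that form. No bond breaks outright as drawn: the other changes are changes of order. C7-N9, drawn as a triple bond in the nitrile oxide, drops to a double bond. C8-C5, drawn as a double bond in the alkene, drops to a single bond.

Take the nitrile oxide. Its chain runs from a vinyl group to C7, then N9, then O3. C7 carries the vinyl group and the triple bond to N9. N9 bears a formal positive charge and is linked to O3, which bears a formal negative charge. So C7 and O3 are the two ends of the unit that reacts, and N9 stands between them.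

Now the alkene. C8 and C5 are its two doubly bonded carbons, each with one hydrogen. C8 bears the nitro group and C5 bears the cyclopropyl ring, and these two groups are drawn trans across the double bond. The nitro group, the cyclopropyl ring and the vinyl group are all outside the list of bonds that change.

What is new in the product is a ring closed through C7, C8, C5, O3 and N9. In it C7 bears the vinyl group and a double bond to N9, and N9 and O3 carry no formal charge. C8 bears the nitro group and one hydrogen, C5 bears the cyclopropyl ring and one hydrogen, and both are drawn as stereocentres.

Counted from the separated molecules; in this class two molecules meet at the saddle point; all at B3LYP-D3(BJ)/def2-SVP in the gas phase, the geometries and harmonic frequencies too.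

Vibrations keep half a quantum each even at absolute zero: the zero-point energy; its change on the way to the saddle point goes into the barrier.

In electronic energy 7.3 kcal/mol, with zero-point energy 8.1 kcal/mol: this reaction's correction comes to +0.8 kcal/mol.

Over 1,460 counted reactions of the class: a median of +0.8 kcal/mol, +0.2 kcal/mol to +1.2 kcal/mol for four in five.

Adding 0.8 kcal/mol to the electronic barrier of each of these reactions gave the one with zero-point energy to within 0.6 kcal/mol in at least four cases in five: the margin to keep.

7.3 kcal/mol plus 0.8 kcal/mol makes 8.1 kcal/mol; computed: 8.1 kcal/mol; the gap, 0.0 kcal/mol, lies inside the margin.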